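Notes to self on the nitrogen-loss step of `N#CC[C@@H:1]1[CH:2]=[CH:6][CH2:5][N:9]=[N:8]1`. The forecaster thought at once of a six-membered ring coming apart in a single pericyclic event, with six electrons moving round a cycle. What can be read off the drawing is plain enough. The ring holds a carbon-carbon double bond at C2-C6 and a nitrogen-nitrogen double bond at N9-N8. C1 carries the cyanomethyl group, C5 is a plain methylene. C1-N8 breaks and C5-N9 breaks. That leaves the open-chain diene `C=C/C=C/CC#N` and dinitrogen, `N#N`. Labelled, the whole step is `N#CC[C@@H:1]1[CH:2]=[CH:6][CH2:5][N:9]=[N:8]1>>N#CC/[CH:1]=[CH:2]/[CH:6]=[CH2:5].[N:9]#[N:8]`.

Now the reasoning behind the guesses. The forecaster reasoned that the step should release a great deal of energy, because a very strong triple bond and a conjugated diene would both be created. The forecaster concluded that the saddle point should therefore come early on the path. It reasoned that the two carbon-nitrogen bonds would be stretched but still short of full separation. The forecaster thought that the cyanomethyl group would matter only slightly, and that it might weaken the bond at the substituted carbon. For that reason it expected the bond at C1 to be the somewhat longer of the two at the saddle point. For the barrier, the forecaster argued that loss of nitrogen from a cyclic azo compound should be easy, since the nitrogen-nitrogen bond would gain a lot on going from double to triple. It still expected a climb that would call for gentle warming.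

On to the computed geometry, starting at the substituted end. The optimised reactant has a C1-N8 distance of 1.51 Å at the reactant end of the path, and the saddle point has a C1-N8 distance of 1.86 Å at the transition state. The forecast of 2.15 Å for C1-N8 is 0.29 Å longer than the calculated value. At the methylene end the corresponding values are a C5-N9 distance of 1.50 Å at the reactant end of the path and a C5-N9 distance of 1.80 Å at the transition state. For this second length, the forecast of 2.08 Å for C5-N9 is 0.28 Å longer than the calculated value. Setting the two side by side, C1-N8 at the transition state, 1.86 Å, is longer than C5-N9, 1.80 Å.

Next question: how far has the bonding changed at that point? A convention to keep in mind: by bond order is meant the Wiberg bond order in the IAO basis, by charge the IAO charge, at B3LYP-D3(BJ)/def2-SVP. In the calculation, C1-N8 has covered 40% of the way to its product bond order at the transition state, and C5-N9 has covered 36% of the way to its product bond order. The nitrogen pair and the old ring alkene appear as N9-N8 with a bond order of 2.35 and C2-C6 with a bond order of 1.58. Averaged, the two breaking bonds have made 38% of their change in bond order on average. As to where the saddle point sits, the blind forecast that the transition state would be early holds: the saddle point is early.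

Last, the energies. Convention for these: energies are given in electronic energy with zero-point energy at ωB97M-V/def2-TZVP//B3LYP-D3(BJ)/def2-SVP in the gas phase, unless something else is named, and a barrier is counted from the minimum at the reactant end of the path. Between the two ends the calculation finds a reaction energy in electronic energy with zero-point energy between the minima at the two ends of the path at ωB97M-V/def2-TZVP//B3LYP-D3(BJ)/def2-SVP in the gas phase that comes to -38.3 kcal/mol. The climb out of the reactant minimum is a barrier in electronic energy with zero-point energy above the minimum at the reactant end of the path at ωB97M-V/def2-TZVP//B3LYP-D3(BJ)/def2-SVP in the gas phase that comes to 11.3 kcal/mol. The blind forecast of 24.0 kcal/mol for the barrier in electronic energy with zero-point energy above the minimum at the reactant end of the path at ωB97M-V/def2-TZVP//B3LYP-D3(BJ)/def2-SVP in the gas phase lies 12.7 kcal/mol over the calculated value.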